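`c1ccc([N-:2][N+:4]#[CH:8])cc1.C=CC[CH:5]=[CH2:6]`

Start with the bonds that have to be made, C8-C6 and N2-C5, and find them in the reaction as drawn: `c1ccc([N-:2][N+:4]#[CH:8])cc1.C=CC[CH:5]=[CH2:6]>>C=CC[C@H:5]1[N:2](c2ccccc2)[N:4]=[CH:8][CH2:6]1`. Nothing has to be broken outright, but two drawn bonds change: C6-C5 drops to a single bond, and C8-N4, drawn triple on the left, is drawn double on the right. Now read the left side. One molecule holds the three-atom chain C8, N4, N2. C8 carries one hydrogen, N4 a formal positive charge, and N2 a formal negative charge and the phenyl ring. The other molecule has a methylene end at C6, and C5 carries a short chain that ends in another carbon-carbon double bond, drawn alike on both sides of the arrow. So each end of the chain finds one end of C6-C5: C8 goes to C6, and N2 goes to C5. The product carries no formal charges, N2 has three neighbours, namely N4, C5 and a phenyl carbon, and C8 is double-bonded to N4. The drawn product holds a five-membered ring. Walk round it and you pass C5, N2, N4, C8 and C6. C5 is drawn as a stereocentre.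

The step drawn here, read from left to right, is a 1,3-dipolar cycloaddition of a nitrile imine to an alkene.

Before we walk along the path, fix the terms: what follows is electronic energy at B3LYP-D3(BJ)/def2-SVP in the gas phase, with each barrier counted from the complex of the two partners, wherever nothing else is named. The bond orders are of Wiberg's kind, in the IAO basis.

Keep your eyes on the two gaps, C8-C6 and N2-C5. The point at 1% of the stretch of the path in which the bonds change has an electronic energy at B3LYP-D3(BJ)/def2-SVP in the gas phase of 3.9 kcal/mol above the complex of the two partners, with 2.71 Å for C8-C6 (bond order 0.06), 2.79 Å for N2-C5 (0.05). Where does the transition state lie? The transition state lies at 26% of the stretch of the path in which the bonds change. What do you find at C8-C6 and N2-C5 there? The point at 26% of the stretch of the path in which the bonds change has an electronic energy at B3LYP-D3(BJ)/def2-SVP in the gas phase of 7.6 kcal/mol above the complex of the two partners, with 2.28 Å for C8-C6 (bond order 0.27), 2.58 Å for N2-C5 (0.16). How high is that saddle point? The calculation gives a barrier that comes to 7.6 kcal/mol above the complex of the two partners, in electronic energy at B3LYP-D3(BJ)/def2-SVP in the gas phase. Beside it stands a barrier that comes to 10.6 kcal/mol above the complex of the two partners, in electronic energy at ωB97M-V/def2-TZVP//B3LYP-D3(BJ)/def2-SVP in the gas phase. How far have the two forming bonds come at the transition state? The two forming bonds have made 21% of their change in bond order at the transition state, on average: by that measure (under 40% early, over 60% late) it is early; where it lies on the way, in per cent of the stretch, is another measure.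

Do C8-C6 and N2-C5 change together, or one after the other? Along the path N2-C5 lags behind C8-C6. And where does each reach its midpoint? C8-C6 is half changed at 40% of the stretch of the path in which the bonds change, and N2-C5 is half changed at 57% of that stretch. Along the path the bonds change in one stage.

Now look again at C8-C6 and N2-C5. The point at 74% of the stretch of the path in which the bonds change has an electronic energy at B3LYP-D3(BJ)/def2-SVP in the gas phase of 24.8 kcal/mol below the complex of the two partners, with 1.55 Å for C8-C6 (bond order 0.95), 2.09 Å for N2-C5 (0.63). At 74% of that stretch the path is not yet at its end: the energy there lies 34.4 kcal/mol above the minimum at the product end of the path. The whole step comes with a reaction energy that comes to -59.2 kcal/mol between the minima at the two ends of the path, in electronic energy at B3LYP-D3(BJ)/def2-SVP in the gas phase.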